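How high is the barrier for this step, and what number does each level of theory give for it?

Let us begin with the bonds in the step as drawn, `[CH:1]#[N+:9][CH2-:5].CC(C)(C)[C:3]#[CH:2]>>CC(C)(C)[C:3]1=[CH:2][CH2:5][N:9]=[CH:1]1`: C1-C3 and C5-C2 are the two bonds that form. None of the drawn bonds breaks outright. C3-C2 is drawn triple in the alkyne and double in the product, and C1-N9 likewise goes from triple to double.

Now read the two partners atom by atom. In the left-hand molecule, C1 carries one hydrogen and is joined to N9, which bears a formal positive charge, while C5, the methylene end, bears a formal negative charge. In the right-hand molecule, C2 carries the terminal hydrogen and C3 carries the tert-butyl group. In the product, C3, C2, C5, N9 and C1 stand in a ring of five atoms, the tert-butyl group is on C3, and no atom carries a formal charge.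

As drawn, from left to right, this step is a 1,3-dipolar cycloaddition of a nitrile ylide to an alkyne.

What do the structures leave open? How high does the saddle point lie above the two separate molecules? What does each level give for that same saddle point, and how large is each shift? For these questions we need the calculation. The saddle point and the minima on both sides were optimised at B3LYP-D3(BJ)/def2-SVP, and each other level here is a single point on those structures.

Here the level is B3LYP-D3(BJ)/def2-SVP in the gas phase, energies are told in electronic energy and a barrier is measured from the separated molecules, save where something else is named. Begin with the level of the geometry, which gives a barrier of 7.2 kcal/mol above the separated molecules, in electronic energy at B3LYP-D3(BJ)/def2-SVP in the gas phase. For the whole step, the same level gives a reaction energy of -91.8 kcal/mol between the separate, relaxed molecules of the two sides, in electronic energy at B3LYP-D3(BJ)/def2-SVP in the gas phase.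

Now keep every structure in place and change the level. One set of single points yields a barrier of 7.2 kcal/mol above the separated molecules, in electronic energy at M06-2X/6-31G(d)//B3LYP-D3(BJ)/def2-SVP in the gas phase. In electronic energy in the gas phase, the change from B3LYP-D3(BJ)/def2-SVP to M06-2X/6-31G(d)//B3LYP-D3(BJ)/def2-SVP moves the barrier, counted from the separated molecules, by 0.0 kcal/mol: the two values count as about the same. For the whole step, this set yields a reaction energy of -98.7 kcal/mol between the separate, relaxed molecules of the two sides, in electronic energy at M06-2X/6-31G(d)//B3LYP-D3(BJ)/def2-SVP in the gas phase.

The other set of single points yields a barrier of 9.5 kcal/mol above the separated molecules, in electronic energy at ωB97X-D/def2-SVP//B3LYP-D3(BJ)/def2-SVP in the gas phase. For the whole step, it yields a reaction energy of -99.7 kcal/mol between the separate, relaxed molecules of the two sides, in electronic energy at ωB97X-D/def2-SVP//B3LYP-D3(BJ)/def2-SVP in the gas phase. In electronic energy in the gas phase, the change from B3LYP-D3(BJ)/def2-SVP to ωB97X-D/def2-SVP//B3LYP-D3(BJ)/def2-SVP raises the barrier, counted from the separated molecules, by 2.3 kcal/mol.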